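On seeing the two structures, the forecaster thought of a dipole adding across a triple bond in one transition state. The reaction is `CC(=O)[C:6]#[N+:4][O-:2].OC[C:8]#[CH:3]>>CC(=O)[c:6]1[n:4][o:2][cH:3][c:8]1CO`, and partner A is `CC(=O)[C:6]#[N+:4][O-:2]`, which bears O2, N4 and C6, and partner B is `[CH:3]#[C:8]CO`, which bears C3 and C8. As drawn, C6-C8 forms and O2-C3 forms, so a five-membered ring closes in the product, with the acetyl group on C6 and the hydroxymethyl group on C8.

How high would the barrier be? The forecaster reasoned that the acetyl group would pull electron density out of the dipole and bring its frontier orbitals down. It reasoned that the main interaction would then run from the filled orbital of the alkyne to the empty orbital of the dipole. The forecaster judged that joining the acetyl-bearing carbon to the hydroxymethyl-bearing carbon would be the less comfortable of the two orientations, yet it expected a barrier in the range usual for this kind of addition.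

Where on the path would the saddle point lie? The forecaster reasoned that two pi bonds would be traded for two sigma bonds and that much energy would be released. It therefore expected an early transition state, with both new bonds still long and both reactants only slightly bent.

How long would each new bond be? The forecaster argued that the carbon-carbon contact should be the tighter one, since it pictured the dipole carbon as the more polarizable end. The carbon-oxygen contact was expected to be somewhat longer.

Now the calculation, beginning with geometry. The reacting atoms form a ring of five atoms at the saddle point, which has a single imaginary frequency of 385i cm-1. The optimised structure shows C6-C8 at 2.29 Å at the transition state; the forecast of 2.25 Å for C6-C8 came out 0.04 Å too short, which counts as a hit.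

The other new bond comes next. Here the saddle point has O2-C3 at 2.38 Å, and the forecast of 2.40 Å for O2-C3 came out 0.02 Å too long, which counts as a hit.

How far have the bonds come by then? A word on terms: by bond order is meant the Wiberg bond order in the IAO basis, by charge the IAO charge, at B3LYP-D3(BJ)/def2-SVP. On that scale C6-C8 has made 20% of its change in bond order at the transition state, and O2-C3 has made 16% of its change in bond order. The two forming bonds have made 18% of their change in bond order on average. As to the place of the saddle point on the path, the blind forecast that the transition state would be early holds: the saddle point is early.

What does it cost to reach this geometry? For all that follows, energies are given in electronic energy at ωB97M-V/def2-TZVP//B3LYP-D3(BJ)/def2-SVP in the gas phase, unless something else is named, and a barrier is counted from the complex of the two partners. Bending the fragments is one part of the price: the electronic distortion energy of partner A at B3LYP-D3(BJ)/def2-SVP in the gas phase, 17.4 kcal/mol, is larger than that of partner B, 7.3 kcal/mol. Against this stands an electronic interaction energy of -21.3 kcal/mol between the two distorted partners at the transition state at B3LYP-D3(BJ)/def2-SVP in the gas phase.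

What remains is the height of the climb itself. The computed path has a 16.6 kcal/mol barrier in electronic energy above the complex of the two partners at ωB97M-V/def2-TZVP//B3LYP-D3(BJ)/def2-SVP in the gas phase. The blind forecast of 13.0 kcal/mol for the barrier in electronic energy above the complex of the two partners at ωB97M-V/def2-TZVP//B3LYP-D3(BJ)/def2-SVP in the gas phase came out 3.6 kcal/mol too low.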